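To get from one side of `c1ccc(-c2cc[n:8][c:1]([N:3]=[N+:9]=[N-:7])c2)nc1>>c1ccc(-c2cc[n:8]3[n:7][n:9][n:3][c:1]3c2)nc1` to the other, one new bond has to be made, N8-N7, and none of the drawn bonds has to break. On the left stands a pyridine ring with an azide on C1, the carbon next to the ring nitrogen N8. The azide is a chain of three nitrogens: N3 is bonded to C1, N9 stands in the middle with a formal plus charge, and N7 at the free end has a formal minus charge. N8 has two neighbours in its ring and nothing else attached as drawn. The job is plain: the free end of the chain has to bond to that ring nitrogen. Counting round the new ring gives N8, C1, N3, N9 and N7, which makes five atoms, four of them nitrogen and one carbon. This five-membered ring shares both C1 and N8 with the old six-membered ring, so the product is a fused pair of rings. N8 ends up with three neighbours, and one of them is N7. The link from C1 to N3 is drawn as a plain single bond on the left, and on the right it belongs to the new ring. The product as drawn has no formal charges at all. The second pyridine ring hangs on the carbon across the ring from N8, joined through the carbon next to its own nitrogen, and it stays the same on both sides. This is one molecule closing on itself: nothing has to come in from outside and nothing leaves. How high is the pass between the open azide and the closed ring?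

Energies are electronic, at B3LYP-D3(BJ)/def2-SVP; the barrier is counted from the minimum at the reactant end of the path; each number in a solvent rests on single points at the gas-phase geometries and is set against the gas phase; 0.5 kcal/mol or less counts as about the same. The calculation finds a barrier of 20.3 kcal/mol in the gas phase for this ring closure. The conductor-like model lowers the barrier by 1.1 kcal/mol in acetonitrile and lowers it by 0.6 kcal/mol in toluene. SMD lowers the barrier by 1.9 kcal/mol in acetonitrile and lowers it by 1.3 kcal/mol in toluene. For acetonitrile SMD leaves the barrier 0.8 kcal/mol below the conductor-like model's, the larger of the two gaps between the models. The charges are IAO charges. The labelled atoms are the ring nitrogen N8, the ring carbon C1 and the azide nitrogens N3, N9 and N7; at them N8-N7 forms, C1-N3 gains double-bond character and N9-N7 goes down in bond order. The labelled atoms bear 0.35 e less charge, whatever its sign, at the transition state than at the reactant end of the path. Take 100 steps computed alike whose labelled atoms bear over 0.10 e less charge, signs aside, at the transition state: acetonitrile in the conductor-like model lowers the barrier in 31 of them, leaves it about the same in 37 and raises it in 32; this step is among the 31 with the lower barrier; in SMD acetonitrile lowers this step's barrier.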